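Bonds to make and bonds to break can be read straight off the drawn step: `Fc1ccc([C:3]#[N+:8][CH2-:4])cc1.C[C@@H](Cl)[CH:7]=[O:9]>>C[C@@H](Cl)[C@@H:7]1[C:3](c2ccc(F)cc2)=[N:8][CH2:4][O:9]1`. The step drawn here, read from left to right, is a 1,3-dipolar cycloaddition of a nitrile ylide to a carbonyl group.

On the left stand two molecules. One is the nitrile ylide, a chain of three atoms running C3, N8, C4. C3 carries a phenyl ring with fluorine para to it, N8 bears a formal plus charge, and C4 is a methylene end with a formal minus charge. The other molecule is an aldehyde, with C7 as its carbonyl carbon and O9 as its carbonyl oxygen; the group on C7 is a chloroethyl group, with the chlorine on the carbon attached to C7.

On the right stands one molecule, with a new five-membered ring holding one oxygen and one nitrogen. The new bonds are C3-C7, from the aryl-bearing end of the ylide to the aldehyde carbon, and C4-O9, from the methylene end to the carbonyl oxygen. No pair of bonded atoms comes apart: C7-O9 drops to a single bond, and the triple bond of the ylide is drawn as a double bond inside the ring, running from the aryl-bearing carbon to the nitrogen. The formal charges on N8 and C4 are gone from the drawing of the product. C7 is drawn as a new stereocentre, right beside the stereocentre that carries chlorine.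

Both reaction energies are differences between the separate, relaxed molecules of the two sides, product side less reactant side; geometries, harmonic frequencies and energies are all computed at B3LYP-D3(BJ)/def2-SVP in the gas phase; the class is one in which two molecules become one. This step has an electronic reaction energy of -57.6 kcal/mol; with zero-point energy it stands at -51.8 kcal/mol: a correction of +5.8 kcal/mol. Joining two molecules into one turns part of their free motion into vibrations; each vibration holds zero-point energy even at absolute zero, and the product side carries more of that energy. Across all classes, over 22,029 computed steps in which two molecules become one (none larger than 28 non-hydrogen atoms), the corrections centre on a median of +4.5 kcal/mol, with four in five between +3.4 kcal/mol and +5.6 kcal/mol; without a class to go by, the estimate is the electronic reaction energy plus 4.5 kcal/mol, give or take 1.1 kcal/mol. That margin comes from the classes counted, most of them cycloadditions, and holds less often outside them. For the 51 steps counted in this class alone the correction has a median of +6.0 kcal/mol and spans +5.6 kcal/mol to +6.6 kcal/mol in four cases of five; this step's own correction lies inside that range. The finer rule puts the reaction energy with zero-point energy of a further step of the class at its electronic reaction energy plus 6.0 kcal/mol, margin 0.6 kcal/mol, as far as that range reaches from the median; a margin here is on the correction alone, not on the reaction energy's own accuracy. For this step the count of molecules alone leads to -53.1 kcal/mol, the calculation to -51.8 kcal/mol: a gap of 1.3 kcal/mol, outside the count's margin of 1.1 kcal/mol. By the class's median, -57.6 kcal/mol plus 6.0 kcal/mol, the estimate for this step is -51.6 kcal/mol: a gap of 0.2 kcal/mol to the computed -51.8 kcal/mol, inside the class's margin of 0.6 kcal/mol; here the class's rule comes nearer.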